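Note to self on this one. The forecaster had the drawn structures, the bonds that change, the level, the medium and the question. It had no number of the calculation. So everything in its reasoning has to start from this drawing:

`C[Si](C)(C)C/C=[C:6]1\[CH2:9][C:2](=O)[O:8]1>>C[Si](C)(C)CC=[C:6]=[CH2:9].O=[C:2]=[O:8]`

Reading the left side first. The reactant `C[Si](C)(C)C/C=[C:6]1\[CH2:9][C:2](=O)[O:8]1` has a ring of four atoms: C6, C9, C2 and O8. C2 is the carbonyl carbon, C9 is the ring methylene, and O8 is the ring oxygen joined to both C2 and C6. C6 also carries the exocyclic double bond, and the carbon at the far end of that double bond bears the trimethylsilylmethyl group. Two ring bonds break, C9-C2 and O8-C6. C2 and O8 leave with the carbonyl oxygen as `O=[C:2]=[O:8]`. C6 and C9 stay with the silyl chain and end up in `[CH2:9]=[C:6]=CC[Si](C)(C)C`. C2-O8 rises to a double bond in the carbon dioxide, and C9-C6 rises to a double bond in the allene.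

The step drawn here, read from left to right, is a loss of carbon dioxide from a 4-alkylidene beta-lactone to an allene.

Now the forecaster's reasoning, barrier first. It thought the opening of the four-membered ring and the two very strong carbon-oxygen bonds of carbon dioxide would drive the fragmentation. The forecaster thought the silyl group would polarize the double bond and trim the barrier a little. The forecaster judged this fragmentation to be thermally accessible but not easy, and it inferred a barrier height from that.

Then the geometry of the saddle point. The forecaster reasoned that the electronegative O8 would take on carboxylate character. It expected O8-C6 to be the more stretched of the two ring bonds at the transition state. The forecaster thought C9-C2 would lag slightly, pulled along by the departure of oxygen and by the developing allene. The forecaster pictured both bonds roughly midway between bonded and dissociated. It concluded that the carbon dioxide fragment would be not yet linear and the allene not yet finished, so the transition state should stand central on the path.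

Now the calculation, starting with the ring. The lactone has C9-C2 measuring 1.54 Å at the reactant end of the path and O8-C6 measuring 1.41 Å. What does the top of the path look like? The saddle point has C9-C2 measuring 1.80 Å at the transition state. The forecast of 2.05 Å for C9-C2 is 0.25 Å longer than the calculated value. The other ring bond comes with O8-C6 measuring 2.14 Å. The forecast of 2.15 Å for O8-C6 is 0.01 Å longer than the calculated value and counts as a hit. The saddle point carries a single imaginary frequency of 822i cm-1. In that motion, of the stretching of the two breaking bonds in the imaginary mode, C9-C2 makes up 62%.

How high does that saddle point stand above the lactone? Barriers are counted from the minimum at the reactant end of the path; unless something else is named they are given in electronic energy, in the gas phase, at ωB97X-D/def2-TZVP//B3LYP-D3(BJ)/def2-SVP. The two ends of the path are separated by a -2.0 kcal/mol reaction energy in electronic energy between the minima at the two ends of the path at ωB97X-D/def2-TZVP//B3LYP-D3(BJ)/def2-SVP in the gas phase. For the climb itself, the barrier in electronic energy above the minimum at the reactant end of the path in the gas phase, always with the saddle point and the minima on both sides as optimised at B3LYP-D3(BJ)/def2-SVP, comes to 46.5 kcal/mol at B3LYP-D3(BJ)/def2-SVP, 50.0 kcal/mol at M06-2X/6-311+G(d,p), 50.9 kcal/mol at M06-2X/def2-TZVP, 48.4 kcal/mol at PBE0-D3(BJ)/def2-TZVP and 49.9 kcal/mol at ωB97X-D/def2-TZVP. The blind forecast of 36.0 kcal/mol for the barrier in electronic energy above the minimum at the reactant end of the path at ωB97X-D/def2-TZVP//B3LYP-D3(BJ)/def2-SVP in the gas phase lies 13.9 kcal/mol under the calculated value.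

Last question: where on the path does the saddle point stand? Charges are IAO charges and bond orders are Wiberg bond orders in the IAO basis, at B3LYP-D3(BJ)/def2-SVP. The two ring bonds come out with a bond order of 0.54 for C9-C2 at the transition state and a bond order of 0.20 for O8-C6. The same structure shows a bond order of 1.30 for C9-C6 and a bond order of 1.49 for C2-O8. In terms of progress, C9-C2 has made 42% of its change in bond order, and O8-C6 has made 79% of its change in bond order. On average the two breaking bonds stand at 61% of their change in bond order. The blind forecast that the transition state would be central does not hold: this is a late transition state.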